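In `C[N-:4][N+:9]#[C:5]C(F)(F)F.C[C:2](c1ncco1)=[O:1]>>C[N:4]1[N:9]=[C:5](C(F)(F)F)[O:1][C@@:2]1(C)c1ncco1` two new bonds have to be made: C5-O1 and N4-C2. The carbonyl bond O1-C2 drops to a single bond. C5-N9 is drawn triple in `C[N-:4][N+:9]#[C:5]C(F)(F)F` and stands double in `C[N:4]1[N:9]=[C:5](C(F)(F)F)[O:1][C@@:2]1(C)c1ncco1`. C5 keeps its trifluoromethyl group, and C2 keeps its methyl group and its ring substituent. The atoms N4, N9, C5, O1 and C2 make up the new ring of the product. The step drawn here, read from left to right, is a 1,3-dipolar cycloaddition of a nitrile imine to a carbonyl group.

At which level were the structures found? The saddle point and the minima on both sides were optimised at B3LYP-D3(BJ)/def2-SVP in the gas phase, and at that saddle point the reacting atoms form a ring of five atoms. Every other level here is a single point on those structures. Two questions are open: how high is the barrier at each level, and how far does each number stand from the one at the level of the geometry?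

What barrier belongs to the level of the geometry? Unless something else is named, an energy here is an electronic energy at B3LYP-D3(BJ)/def2-SVP in the gas phase, and a barrier is counted from the separated molecules. For this step the calculation gives a barrier in electronic energy above the separated molecules at B3LYP-D3(BJ)/def2-SVP in the gas phase that comes to 3.5 kcal/mol.

What do the single points give for the same saddle point? The first of them yields a barrier in electronic energy above the separated molecules at B3LYP/def2-SVP//B3LYP-D3(BJ)/def2-SVP in the gas phase that comes to 10.9 kcal/mol. A second brings a barrier in electronic energy above the separated molecules at M06-2X/def2-TZVP//B3LYP-D3(BJ)/def2-SVP in the gas phase that comes to 11.7 kcal/mol. The third comes out with a barrier in electronic energy above the separated molecules at ωB97M-V/def2-TZVP//B3LYP-D3(BJ)/def2-SVP in the gas phase that comes to 8.2 kcal/mol. The fourth has a barrier in electronic energy above the separated molecules at ωB97X-D/def2-TZVP//B3LYP-D3(BJ)/def2-SVP in the gas phase that comes to 11.6 kcal/mol.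

What separates the two ends of the step in energy? The optimised minima themselves carry a reaction energy in electronic energy between the separate, relaxed molecules of the two sides at B3LYP-D3(BJ)/def2-SVP in the gas phase that comes to -49.3 kcal/mol. The first single point supplies a reaction energy in electronic energy between the separate, relaxed molecules of the two sides at B3LYP/def2-SVP//B3LYP-D3(BJ)/def2-SVP in the gas phase that comes to -41.4 kcal/mol. The second supplies a reaction energy in electronic energy between the separate, relaxed molecules of the two sides at M06-2X/def2-TZVP//B3LYP-D3(BJ)/def2-SVP in the gas phase that comes to -53.4 kcal/mol. The third supplies a reaction energy in electronic energy between the separate, relaxed molecules of the two sides at ωB97M-V/def2-TZVP//B3LYP-D3(BJ)/def2-SVP in the gas phase that comes to -55.8 kcal/mol. The fourth supplies a reaction energy in electronic energy between the separate, relaxed molecules of the two sides at ωB97X-D/def2-TZVP//B3LYP-D3(BJ)/def2-SVP in the gas phase that comes to -50.6 kcal/mol.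

How far, then, does each barrier stand from the one at the level of the geometry? Within that level one term can be singled out. At B3LYP-D3(BJ)/def2-SVP, in electronic energy, the D3(BJ) dispersion term lowers the barrier, counted from the separated molecules, by 7.5 kcal/mol. Now the levels with the other basis set, in the order used above. In electronic energy in the gas phase, the change from B3LYP-D3(BJ)/def2-SVP to M06-2X/def2-TZVP//B3LYP-D3(BJ)/def2-SVP raises the barrier, counted from the separated molecules, by 8.2 kcal/mol. Next, in electronic energy in the gas phase, the change from B3LYP-D3(BJ)/def2-SVP to ωB97M-V/def2-TZVP//B3LYP-D3(BJ)/def2-SVP raises the barrier, counted from the separated molecules, by 4.8 kcal/mol. Last, in electronic energy in the gas phase, the change from B3LYP-D3(BJ)/def2-SVP to ωB97X-D/def2-TZVP//B3LYP-D3(BJ)/def2-SVP raises the barrier, counted from the separated molecules, by 8.1 kcal/mol.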